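`C=[C:9]([CH:6]=O)/[CH:1]=[N:3]/N`

On C9 of the reactant sit a formyl group, attached through C6, and a methylene end. The third neighbour of C9 is C1, which carries one hydrogen and a double bond to N3, and N3 bears an amino group. So C6 and N3 are linked through C9 and C1. The step as drawn is `C=[C:9]([CH:6]=O)/[CH:1]=[N:3]/N>>C=[C:9]=[CH:1][N:3](N)[CH:6]=O`.

What has to change between the two sides? C6-N3 forms and C9-C6 breaks, so the formyl group passes from C9 to N3. C9-C1 rises to a double bond and C1-N3 drops to a single bond, which leaves C9 between two double bonds in the product. N3 in the product bears the amino group, the formyl group and C1.

At which level was this path located? The saddle point and the minima on both sides were optimised at B3LYP-D3(BJ)/def2-SVP. At the saddle point the reacting atoms C9, C1, N3 and C6 form a ring of four atoms. Two questions remain open: how high does this saddle point stand above the reactant, and how far does that figure differ from level to level?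

The differences come ahead of the barriers themselves. For the energies, what follows is electronic energy at B3LYP-D3(BJ)/def2-SVP in the gas phase wherever nothing else is named, with each barrier counted from the minimum at the reactant end of the path. Each further level is a single point on the optimised structures. To begin with, going from B3LYP-D3(BJ)/def2-SVP to B3LYP/def2-SVP//B3LYP-D3(BJ)/def2-SVP, in electronic energy in the gas phase, moves the barrier, counted from the minimum at the reactant end of the path, by 0.1 kcal/mol, which counts as about the same. Next, going from B3LYP-D3(BJ)/def2-SVP to M06-2X/def2-TZVP//B3LYP-D3(BJ)/def2-SVP, in electronic energy in the gas phase, moves the barrier, counted from the minimum at the reactant end of the path, by 0.0 kcal/mol, which counts as about the same. Finally, going from B3LYP-D3(BJ)/def2-SVP to ωB97M-V/def2-TZVP//B3LYP-D3(BJ)/def2-SVP, in electronic energy in the gas phase, moves the barrier, counted from the minimum at the reactant end of the path, by 0.1 kcal/mol, which counts as about the same.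

With the differences settled, how high does the saddle point stand?
With the saddle point and the minima on both sides kept as optimised at B3LYP-D3(BJ)/def2-SVP, the barrier in electronic energy above the minimum at the reactant end of the path in the gas phase comes to 55.6 kcal/mol at B3LYP-D3(BJ)/def2-SVP, 55.7 kcal/mol at B3LYP/def2-SVP, 55.6 kcal/mol at M06-2X/def2-TZVP and 55.5 kcal/mol at ωB97M-V/def2-TZVP.

What separates the two ends of the path? The calculation arrives at a reaction energy of 12.3 kcal/mol in electronic energy between the minima at the two ends of the path at B3LYP-D3(BJ)/def2-SVP in the gas phase. Beside it stands a reaction energy of 12.1 kcal/mol in electronic energy between the minima at the two ends of the path at B3LYP/def2-SVP//B3LYP-D3(BJ)/def2-SVP in the gas phase. Next comes a reaction energy of 9.5 kcal/mol in electronic energy between the minima at the two ends of the path at M06-2X/def2-TZVP//B3LYP-D3(BJ)/def2-SVP in the gas phase. Finally, there is a reaction energy of 10.6 kcal/mol in electronic energy between the minima at the two ends of the path at ωB97M-V/def2-TZVP//B3LYP-D3(BJ)/def2-SVP in the gas phase.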